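Picture what the forecaster had on the desk: two drawn molecules, the bonds that change, and the question. It had no energy, no length and no orbital from any calculation. You are in the same position for the next few minutes, so look at the drawings with me.

Partner A is `Cl[C:7]#[N+:1][N-:8]c1ccccc1`, which bears N1, C7 and N8, and partner B is `C[C:2]#[C:5]C=O`, which bears C2 and C5. In partner A the chlorine sits on C7, C7 is joined to N1, N1 to N8, and N8 carries the phenyl ring. In partner B the methyl group sits on C2 and the aldehyde group on C5. What has to happen? C7-C5 forms and N8-C2 forms, and the product `C[c:2]1[c:5](C=O)[c:7](Cl)[n:1][n:8]1-c1ccccc1` has a ring of five atoms built from C7, N1, N8, C2 and C5.

How did the forecaster get from there to a barrier? The forecaster pictured both new bonds closing in one transition state. It reasoned that the filled orbital of partner A and the empty orbital of partner B would carry the main interaction. The forecaster judged C7 to be the more nucleophilic end of partner A, and it thought C2 to be the more electrophilic carbon of partner B. The pairing asked for here joins C7 to C5, so the forecaster expected a less well matched alignment and a barrier raised by it. It reasoned that the aldehyde group and the reactivity of partner A would keep that barrier moderate. The chlorine and the phenyl ring were expected to change it only slightly. It assumed that the entropy lost when two molecules meet would add to the free energy, and on that count it guessed its barrier.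

And the geometry? The forecaster reasoned that the mismatch would make C7-C5 the more developed bond, so N8-C2 was expected to trail at a greater distance. The forecaster argued that such a reactive partner should reach its transition state well before the product geometry.

Now to the optimised saddle point, where the reacting atoms form a ring of five atoms. Take the carbon-carbon contact to begin with: the structure has C7-C5 at 2.36 Å at the transition state. On that distance, the forecast of 2.20 Å for C7-C5 is 0.16 Å shorter than the calculated value. The nitrogen end comes next, and here you find N8-C2 at 2.46 Å. The forecast of 2.40 Å for N8-C2 is 0.06 Å shorter than the calculated value and counts as a hit. For scale, the finished ring has C7-C5 at 1.43 Å at the product end of the path and N8-C2 at 1.37 Å.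

How far have the bonds come? A word on conventions before we answer: charges are IAO charges and bond orders are Wiberg bond orders in the IAO basis, at B3LYP-D3(BJ)/def2-SVP. With that settled, C7-C5 has made 15% of its change in bond order at the transition state, and N8-C2 has made 13% of its change in bond order. Set side by side, the bond order of C7-C5 at the transition state, 0.18, and that of N8-C2, 0.16, are about the same. Where the saddle point lies on the way to the product is then quickly said: the blind forecast that the transition state would be early holds: this is an early transition state.

What about the orbitals of the two partners? In the calculation, the gap from the HOMO of partner B to the LUMO of partner A at B3LYP-D3(BJ)/def2-SVP, 4.9 eV, is larger than the gap from the HOMO of partner A to the LUMO of partner B at B3LYP-D3(BJ)/def2-SVP, 4.3 eV. The flow of charge can be read as well: partner A has given up 0.04 e of charge at the transition state.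

That leaves the energies, and you need the convention for them: what follows is free energy (low modes after Grimme, 1 M) at ωB97M-V/def2-TZVP on geometries from B3LYP-D3(BJ)/def2-SVP in the gas phase wherever nothing else is named, with each barrier counted from the separated molecules. The whole step ends with a reaction energy in free energy (low modes after Grimme, 1 M) between the separate, relaxed molecules of the two sides at ωB97M-V/def2-TZVP//B3LYP-D3(BJ)/def2-SVP in the gas phase that comes to -101.9 kcal/mol. How high is the climb to the saddle point? The computed answer is a barrier in free energy (low modes after Grimme, 1 M) above the separated molecules at ωB97M-V/def2-TZVP//B3LYP-D3(BJ)/def2-SVP in the gas phase that comes to 15.9 kcal/mol. Against this number, the blind forecast of 21.0 kcal/mol for the barrier in free energy (low modes after Grimme, 1 M) above the separated molecules at ωB97M-V/def2-TZVP//B3LYP-D3(BJ)/def2-SVP in the gas phase lies 5.1 kcal/mol over the calculated value.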